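`CCC[C:3](=[CH2:5])[CH2:8][S:7][C:4]#[N:1]`

Let me read the drawing. C3 carries a propyl chain. C3 also bears a double bond to the methylene end C5. Its third neighbour is the methylene C8. C8 holds S7, and S7 holds the cyano group, with C4 triple-bonded to N1. Here is the step as drawn: `CCC[C:3](=[CH2:5])[CH2:8][S:7][C:4]#[N:1]>>CCC[C:3]([CH2:5][N:1]=[C:4]=[S:7])=[CH2:8]`. The step drawn here, read from left to right, is a [3,3]-sigmatropic rearrangement of an allylic cyanate or thiocyanate to an isocyanate or isothiocyanate.

I take the bonds one at a time. N1-C5 forms. S7-C8 breaks. C3-C5 drops to a single bond. C8-C3 rises to a double bond. C4-S7 rises to a double bond. N1-C4 drops to a double bond. The reacting atoms C5, C3, C8, S7, C4 and N1 form a ring of six atoms at the transition state.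

Now I turn to what a forecaster expected from these structures. The forecaster guessed the height of the barrier from a weak carbon-sulfur bond breaking in a neutral six-membered ring. It expected an early transition state from the strength of the new carbon-nitrogen bond and the cumulated product. The forecaster reasoned that S7-C8 would change before N1-C5. It argued that the sulfur bond was long and soft and that the nitrogen had to reach C5 from a distance. The forecaster concluded that the path would run in a single stage through one saddle, with no intermediate.

Time to walk the path. I fix my terms first: the level is B3LYP-D3(BJ)/def2-SVP in the gas phase, the energies are given in electronic energy and a barrier is counted from the minimum at the reactant end of the path, unless something else is named. The bond orders are of Wiberg's kind, in the IAO basis.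

Where does the transition state lie? The transition state is reached at 48% of the stretch of the path in which the bonds change. I look at N1-C5 and S7-C8 at that spot. 48% into the stretch of the path in which the bonds change, the electronic energy at B3LYP-D3(BJ)/def2-SVP in the gas phase stands at 17.5 kcal/mol above the minimum at the reactant end of the path; N1-C5 is 2.16 Å long (bond order 0.30), S7-C8 is 2.59 Å long (0.33).

How high is the climb? The calculation gives a 26.2 kcal/mol barrier in electronic energy above the minimum at the reactant end of the path at ωB97M-V/def2-TZVP//B3LYP-D3(BJ)/def2-SVP in the gas phase. The path itself has a 17.5 kcal/mol barrier in electronic energy above the minimum at the reactant end of the path at B3LYP-D3(BJ)/def2-SVP in the gas phase. The blind forecast of 25.0 kcal/mol for the barrier in electronic energy above the minimum at the reactant end of the path at B3LYP-D3(BJ)/def2-SVP in the gas phase was 7.5 kcal/mol too high.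

I settle the position of the saddle next. The blind forecast that the transition state would be early does not hold: early or late is judged here by the bond orders: on average the two forming and breaking bonds have come 48% of their way at the transition state (early under 40%, late over 60%), which makes it central; the place on the way, in per cent of the stretch, is a second measure.

Do N1-C5 and S7-C8 change together or one after the other? The blind forecast that S7-C8 would change before N1-C5 along the path holds: along the path N1-C5 lags behind S7-C8. I pin that down bond by bond. S7-C8 has made half of its change by 37% of the stretch of the path in which the bonds change. N1-C5 has made half of its change by 60% of that stretch.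

As for the shape of the path, the blind forecast that the path would run in one stage holds: along the path the bonds change in one stage.

I check N1-C5 and S7-C8 once more, deep in the stretch. 98% into the stretch of the path in which the bonds change, the electronic energy at B3LYP-D3(BJ)/def2-SVP in the gas phase stands at 1.7 kcal/mol below the minimum at the reactant end of the path; N1-C5 is 1.50 Å long (bond order 0.91), S7-C8 is 3.13 Å long (0.02). At 98% of that stretch the path is not yet at its end: the energy there lies 9.9 kcal/mol above the minimum at the product end of the path. The step has a reaction energy that comes to -11.6 kcal/mol in electronic energy between the minima at the two ends of the path at B3LYP-D3(BJ)/def2-SVP in the gas phase. B3LYP-D3(BJ)/def2-SVP puts this step's reaction energy too low: on the same geometries ωB97M-V/def2-TZVP gives -3.9 kcal/mol.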